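Which bonds must be made and broken in `COc1cc[n:1]cc1.[CH2:9]1[O:7][O:3]1>>COc1cc[n+:1]([O-:7])cc1.[CH2:9]=[O:3]`, and how high is the barrier of this step?

As drawn, from left to right, this step is an oxidation of a pyridine at nitrogen to its N-oxide by a dioxirane.

The bond to be made is N1-O7, and the two bonds to be broken are O7-O3 and O7-C9. N1 is the one nitrogen in a six-membered ring with five carbons; it is bonded to two ring carbons and carries no formal charge. A methoxy group stands on the ring carbon opposite N1. The other molecule is a three-membered ring of C9, O7 and O3, in which the methylene carbon C9 is joined to both oxygens and the two oxygens are joined to each other. Neither oxygen carries a formal charge. O7 is the atom that passes to N1, and the three-membered ring opens as it goes. O3-C9 rises to a double bond, which gives formaldehyde as a separate molecule. In the other product, N1 bears a formal positive charge and O7, bonded to N1 alone, a formal negative charge.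

Geometries from B3LYP-D3(BJ)/def2-SVP; on them electronic energies in the gas phase, barriers from the separated molecules. Between B3LYP-D3(BJ)/def2-SVP and ωB97M-V/def2-TZVP this step's barrier moves by +10.6 kcal/mol: from 8.8 kcal/mol to 19.4 kcal/mol. The median move among 33 steps of its class computed alike is +11.1 kcal/mol; the middle eight tenths reach from +10.6 kcal/mol to +11.9 kcal/mol: this step lies at the lower edge of that span. For a next step of this class computed alike, add the class's median to its barrier at B3LYP-D3(BJ)/def2-SVP and allow 0.8 kcal/mol either way for the barrier at ωB97M-V/def2-TZVP: in eight of ten cases or more a counted step stayed within the allowance. Before anything is added, this step's two barriers stand 10.6 kcal/mol apart; adding the median gives 19.9 kcal/mol and leaves 0.5 kcal/mol: within the allowance. This step is itself among the 33 steps counted.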